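Bonds made and bonds broken are where we start, and we write them on the board with their labels: `C[CH-:5][NH+:8]=[CH2:4].C/[CH:1]=[CH:3]\O>>C[CH:1]1[CH:3](O)[CH2:4][NH:8][CH:5]1C`. Two bonds form, C5-C1 and C3-C4, and C3-C1 and C4-N8 each drop to a single bond. No bond breaks outright. Let us walk round the molecules. In the left-hand molecule C5 carries a methyl group and the formal negative charge, N8 carries the formal positive charge, and C4 is the methylene end of the double bond to N8. In the right-hand molecule C1 carries a methyl group and C3 a hydroxyl group. C5 has to end up bonded to C1 and C4 to C3, so a five-membered ring closes through C1, C3, C4, N8 and C5, and N8 ends with one hydrogen and no formal charge.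

We have one saddle point for this step, and we located it, with the minima on both sides, at B3LYP-D3(BJ)/def2-SVP; every other level here is a single point on those geometries. Now the questions for the board. How high is this saddle point above the two molecules we began with? What does the dispersion term do to that number? And how far does the number differ at another level?

The level is B3LYP-D3(BJ)/def2-SVP in the gas phase and the energies are given in electronic energy, unless something else is named; a barrier is counted from the separated molecules. We take the shifts ahead of the barriers themselves, and the dispersion term comes up now. At B3LYP-D3(BJ)/def2-SVP, in electronic energy, the D3(BJ) dispersion term lowers the barrier, counted from the separated molecules, by 6.9 kcal/mol. Next comes the single point at another level. Going from B3LYP-D3(BJ)/def2-SVP to M06-2X/def2-TZVP//B3LYP-D3(BJ)/def2-SVP, in electronic energy in the gas phase, raises the barrier, counted from the separated molecules, by 3.0 kcal/mol. With both shifts on the board, we write down the barriers themselves, level by level. The barrier in electronic energy above the separated molecules in the gas phase, always with the saddle point and the minima on both sides as optimised at B3LYP-D3(BJ)/def2-SVP, comes to 3.9 kcal/mol at B3LYP-D3(BJ)/def2-SVP, 10.8 kcal/mol at B3LYP/def2-SVP and 6.9 kcal/mol at M06-2X/def2-TZVP.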